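What does it take to turn this ketene and this aldehyde into the four-membered ring, and how high is the barrier on the way?

Start with the bonds in `CC(C)[C:6](C)=[C:7]=O.FC[CH:8]=[O:3]>>CC(C)[C@@:6]1(C)[C:7](=O)[O:3][C@@H:8]1CF`: C6-C8 and C7-O3 are the new bonds, C6-C7 drops to a single bond, and C8-O3 drops to a single bond. Now read the two partners atom by atom. The ketene is `C[C:6](=[C:7]=O)C(C)C`. Its C6 carries a methyl group and an isopropyl group and is double-bonded to C7. C7 holds two double bonds, one to C6 and one to its own oxygen, and carries no other group. The aldehyde is `[O:3]=[CH:8]CF`. Its C8 carries one hydrogen and a fluoromethyl group and is double-bonded to O3. The fluorine stands on the carbon next to C8, and no bond at that carbon changes.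

Each partner thus brings one double bond to the reaction: C6 and C7 from the ketene, C8 and O3 from the aldehyde. Joining their ends gives the product `CC(C)[C@@:6]1(C)[C:7](=O)[O:3][C@@H:8]1CF`. Walk round its ring: C6, C7, O3, C8, and back to C6, four atoms in all. C7 keeps its outer oxygen as a carbonyl group and now also holds O3, so the ring contains an ester group. C6 now bears the methyl group, the isopropyl group, C7 and C8. C8 bears its hydrogen, the fluoromethyl group, O3 and C6. Every atom of both partners stays in the product. C6-C8 and C7-O3 form in the same step. So how high is the pass on this step?

No structure was relaxed in a solvent: each number there rests on single points at the gas-phase geometries and is set against the gas phase; energies are electronic, at B3LYP-D3(BJ)/def2-SVP, the barrier counted from the complex of the two partners; 0.5 kcal/mol or less counts as about the same.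

The calculation gives this step a barrier of 27.1 kcal/mol in the gas phase.

With the conductor-like model, acetonitrile lowers the barrier by 0.3 kcal/mol; toluene lowers it by 0.2 kcal/mol: both count as about the same as in the gas phase.

With SMD, acetonitrile leaves the barrier unchanged to the tenth of a kcal/mol; toluene raises it by 0.2 kcal/mol: both count as about the same as in the gas phase.

The conductor-like model and SMD lie within 0.5 kcal/mol of each other in the barrier, for each solvent.

The charges are IAO charges.

The labelled atoms are, as drawn, C6 and C7 of the ketene and C8 and O3 of the aldehyde: C6-C8 and C7-O3 are the new bonds, C6-C7 drops to a single bond, and C8-O3 drops to a single bond.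

The labelled atoms bear about as much charge, whatever its sign, at the transition state as at the reactant end of the path.

Take 100 steps computed alike whose labelled atoms bear about as much charge, signs aside, at the transition state: acetonitrile in the conductor-like model lowers the barrier in 51 of them, leaves it about the same in 33 and raises it in 16; this step is among the 33 with about the same barrier; in SMD acetonitrile leaves this step's barrier about the same.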